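`CS[C@@]1(C)C[C@H:6]2[CH:2]=[N:4][C@:8]1(C)[N:9]=[N:5]2`

In the step drawn, C8 bears a methyl group, C6 bears a hydrogen, and the ring carbon next to C8 carries a methyl group and a methylthio group: `CS[C@@]1(C)C[C@H:6]2[CH:2]=[N:4][C@:8]1(C)[N:9]=[N:5]2>>CS[C@@]1(C)C[CH:6]=[CH:2][N:4]=[C:8]1C.[N:5]#[N:9]`.

The step drawn here, read from left to right, is a retro-Diels-Alder loss of dinitrogen from the bicyclic adduct of an azine and an alkene.

The reactant is a bicycle with C6 and C8 as its bridgeheads, and three bridges of two atoms each span them. One bridge is the nitrogen-nitrogen double bond N9-N5. A second is the carbon-nitrogen double bond C2-N4, with a hydrogen on C2 and with N4 attached to C8. The third runs from C6 through a methylene group to the carbon that carries the methylthio group, and from there to C8. Two bonds break: C8-N9 and N5-C6. These are the links that tie the nitrogen bridge to the bridgeheads, and N5 and N9 leave as dinitrogen, `N#N`. The product `CS[C@@]1(C)C[CH:6]=[CH:2][N:4]=[C:8]1C` is a single six-membered ring. In it, C8-N4 rises to a double bond, C6-C2 rises to a double bond, and C2-N4 drops to a single bond. C8 now bears its methyl group and the double bond to N4, and C6 bears its hydrogen and the double bond to C2. Both atoms are stereocentres as drawn in the reactant, and neither is one in the product.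

Barriers from the reactant at its lowest located minimum, in electronic energy, in the gas phase, on geometries optimised at B3LYP-D3(BJ)/def2-SVP.

From B3LYP-D3(BJ)/def2-SVP to ωB97M-V/def2-TZVP this step's barrier goes from 5.7 kcal/mol to 8.9 kcal/mol: by +3.2 kcal/mol.

Among the 376 steps of its class computed alike the median move is +3.3 kcal/mol; between +2.8 kcal/mol and +3.8 kcal/mol lie eight of ten: this step lies inside that span.

The barrier at ωB97M-V/def2-TZVP of a next step computed alike is estimated by its barrier at B3LYP-D3(BJ)/def2-SVP with the class's median added, give or take 0.5 kcal/mol: eight of ten or more of the counted steps lay inside.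

Taken as it is, this step's barrier at B3LYP-D3(BJ)/def2-SVP misses the one at ωB97M-V/def2-TZVP by 3.2 kcal/mol; the sum with the median, 9.0 kcal/mol, is 0.1 kcal/mol off, within the allowance.

This step is one of the 376 steps counted.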